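`COC(=O)C[N+:6](=[CH2:2])[C-:1](C#N)[C:8](C)=[O:4]`

Let us begin at the board with what sits on each reacting atom. N6 carries the formal plus charge and has three neighbours: C2, a methylene end tied to it by a double bond; C1; and a methylene carbon that bears the methyl ester group. C1 carries the formal minus charge, and beside N6 it holds a cyano group and C8. C8 is the carbonyl carbon of an acetyl group, with a methyl group on it and O4 drawn double-bonded to it. The two charged centres are neighbours, and C2 and O4 stand at the two ends of a chain of five atoms: C2, N6, C1, C8, O4.

Written out, the step is `COC(=O)C[N+:6](=[CH2:2])[C-:1](C#N)[C:8](C)=[O:4]>>COC(=O)C[N:6]1[CH2:2][O:4][C:8](C)=[C:1]1C#N`.

The step drawn here, read from left to right, is a ring closure of an acyl azomethine ylide to a 4-oxazoline.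

Reading across the arrow, we see that C2-O4 forms, the one new bond, and it joins the two ends of that chain. The product as drawn holds a five-membered ring. C1-C8 rises to a double bond, N6-C2 drops to a single bond, and C8-O4 drops to a single bond. The formal charges of the left side are gone on the right.

What remains open lies on the path between these two structures, and we need two conventions on the board. By bond order is meant the Wiberg bond order in the IAO basis, by charge the IAO charge. For the energies, unless something else is named, barriers are counted from the minimum at the reactant end of the path and given in electronic energy, in the gas phase, at B3LYP-D3(BJ)/def2-SVP. The path has a single stage. The bond to watch along it is C2-O4. The point at 26% of the stretch of the path in which the bonds change has an electronic energy at B3LYP-D3(BJ)/def2-SVP in the gas phase of 7.2 kcal/mol above the minimum at the reactant end of the path, with 2.27 Å for C2-O4 (bond order 0.23).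

Now the saddle of the path. Where does the transition state lie? The transition state lies at 43% of the stretch of the path in which the bonds change. And how high does it stand above the reactant end? The calculation gives a barrier that comes to 7.6 kcal/mol above the minimum at the reactant end of the path, in electronic energy at B3LYP-D3(BJ)/def2-SVP in the gas phase. Beside it stands a barrier that comes to 6.4 kcal/mol above the minimum at the reactant end of the path, in electronic energy at ωB97M-V/def2-TZVP//B3LYP-D3(BJ)/def2-SVP in the gas phase.

Next, the new bond itself. How far along its way has it come at the transition state? Early or late is judged here by the bond order: the forming bond has come 29% of its way at the transition state (early under 40%, late over 60%), which makes it early; the place on the way, in per cent of the stretch, is a second measure. And where along the stretch does C2-O4 reach the middle of its change? C2-O4 reaches half of its change at 61% of the stretch of the path in which the bonds change.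

We return to C2-O4 once again. The point at 99% of the stretch of the path in which the bonds change has an electronic energy at B3LYP-D3(BJ)/def2-SVP in the gas phase of 3.8 kcal/mol below the minimum at the reactant end of the path, with 1.50 Å for C2-O4 (bond order 0.86). The path goes on beyond the point at 99% of that stretch: the energy there is still 2.1 kcal/mol above the minimum at the product end of the path. The step comes out with a reaction energy of -5.9 kcal/mol between the minima at the two ends of the path, in electronic energy at B3LYP-D3(BJ)/def2-SVP in the gas phase.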